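`C[C:10](=[O:4])[CH:1]=[C:6]=[O:5].[CH:9]#[CH:3]>>C[c:10]1[o:4][cH:9][cH:3][c:6](=[O:5])[cH:1]1`

`CC(=O)OC[C:10](=[O:4])[CH:1]=[C:6]=[O:5].[CH:9]#[CH:3]>>CC(=O)OC[c:10]1[o:4][cH:9][cH:3][c:6](=[O:5])[cH:1]1`

As drawn, from left to right, either reaction is a [4+2] cycloaddition of an alpha-oxoketene with an alkyne to a 4H-pyran-4-one.

One group separates the two drawings: the methyl member has a methyl group on C10, and the acetoxymethyl member has an acetoxymethyl group there, a methylene carbon tied through an ester oxygen to an acetyl. In both members the starting molecule is a ketene with a ketone beside it. C6 is double-bonded to O5 and to C1, and C1 is attached to the ketone carbon C10, which holds O4. The partner in both is plain acetylene, with C9 and C3 as its two carbons.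

Two bonds form, O4-C9 and C6-C3, and neither member has a bond that breaks outright. C10-C1 rises to a double bond, while O4-C10 and C1-C6 each drop to a single bond. C9-C3 goes from a triple bond to a double bond.

The changed group stands on C10, an atom that takes part in neither new bond but is directly attached to O4, one end of O4-C9.

Each product is a six-membered ring with one ring oxygen and a ketone. In that ring, C6 holds O5 and C10 keeps its group, methyl or acetoxymethyl.

No structure is optimised anew for the other kind of energy: geometries and harmonic frequencies are those of B3LYP-D3(BJ)/def2-SVP; at 1.0 kcal/mol or less a gap counts as too close to call; the barriers are told at B3LYP-D3(BJ)/def2-SVP, in the gas phase, all of them; the zero of both barriers is the separated molecules; the zero-point-corrected energy is the electronic energy plus the zero-point energy of the harmonic vibrations.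

In electronic energy one finds a barrier of 14.6 kcal/mol for the methyl member and of 15.9 kcal/mol for the acetoxymethyl member: the methyl member has the lower one, by 1.3 kcal/mol.

The barriers in the zero-point-corrected energy are 15.9 kcal/mol for the methyl member and 17.1 kcal/mol for the acetoxymethyl member; between the two lies a gap of 1.2 kcal/mol, the methyl member being the lower.

With the change of the kind of energy the methyl member's barrier moves by +1.3 kcal/mol and the acetoxymethyl member's by +1.2 kcal/mol; the gap between the two, counted as the acetoxymethyl member's barrier less the methyl member's, changes from +1.3 kcal/mol to +1.2 kcal/mol, by 0.1 kcal/mol.

With 299 pairs of 216 reactions of this class counted, the same change of the kind of energy moves a barrier by 1.0 kcal/mol in the median and a pair's gap by 0.1 kcal/mol, sizes without sign; eight of ten gaps move by 0.2 kcal/mol or less; among the 196 pairs with a called gap in electronic energy the order is the same in the zero-point-corrected energy for 194, the other way round for none and too close to call for 2; this pair is one of those counted.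

For a further pair of this class, the gap in the zero-point-corrected energy is estimated as the gap in electronic energy, plus or minus 0.2 kcal/mol in eight cases of ten; against a gap's 0.1 kcal/mol, a barrier's own median move is 1.0 kcal/mol: twice as much or more; how true the harmonic treatment is lies outside these numbers.

Here the gap moves by 0.1 kcal/mol and so lies within the 0.2 kcal/mol that eight of ten keep; the methyl member has the lower barrier in electronic energy and in the zero-point-corrected energy alike: the order holds.

How often such an estimate holds was counted on some computed cases of the class; for further cases it may hold less often.

The electronic barriers are better taken from ωB97M-V/def2-TZVP, which on the same geometries gives 22.8 kcal/mol for the methyl member and 22.5 kcal/mol for the acetoxymethyl member. By those values the two barriers are too close to rank. With zero-point energy, by the same corrections as above, they become 24.1 kcal/mol for the methyl member and 23.7 kcal/mol for the acetoxymethyl member, so there the two barriers are too close to rank.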